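`C[C@@:3](c1ccncc1)([C:9](=[O:1])[O-:5])[N+:4](=O)[O-]`

Note to self, so I can rebuild this one from the drawing alone. C3 is the busy centre: it carries a methyl group, a pyridine ring joined through the ring carbon opposite the ring nitrogen, the carboxylate carbon C9 and the nitro nitrogen N4. Four different groups sit on C3, and the drawing marks it as a stereocentre. C9 holds O1, drawn double, and O5, drawn single with a negative charge. N4 is drawn with a positive charge, one oxygen double and one oxygen single with a negative charge. Here is the step: `C[C@@:3](c1ccncc1)([C:9](=[O:1])[O-:5])[N+:4](=O)[O-]>>C[C:3](c1ccncc1)=[N+:4]([O-])[O-].[C:9](=[O:1])=[O:5]`

As drawn, from left to right, this step is a loss of carbon dioxide from a nitroacetate anion.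

Reading across the arrow, one bond breaks, C9-C3. On the right C3 keeps the methyl group and the ring, has three neighbours and carries no stereo mark. C3-N4 rises to a double bond, and both oxygens on N4 are drawn single with a negative charge. O5-C9 rises to a double bond, and C9 leaves with O1 and O5 as the neutral molecule `[O:1]=[C:9]=[O:5]`. The formal charges on the left add up to a single negative charge, and so do those of `C[C:3](c1ccncc1)=[N+:4]([O-])[O-]`. The ring and the methyl group are drawn the same on both sides. The labels sit on C3, N4, C9, O1 and O5, and these are the atoms to follow.

From here on the drawing stops and the calculation takes over. Unless the sentence names something else, read every energy as electronic energy at B3LYP-D3(BJ)/ma-def2-SVP (with p functions on hydrogen) in a conductor-like polarizable continuum model of water and every barrier as measured from the minimum at the reactant end of the path; the geometries were optimised in that medium too. Bond orders are Wiberg bond orders in the IAO basis. Along the path the bonds change in one stage.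

The bond to watch is C9-C3, the one that breaks. 24% of the way along the stretch of the path in which the bonds change, the electronic energy at B3LYP-D3(BJ)/ma-def2-SVP (with p functions on hydrogen) in a conductor-like polarizable continuum model of water lies 5.3 kcal/mol above the minimum at the reactant end of the path; C9-C3 measures 1.78 Å (bond order 0.68).

Where along the stretch is C9-C3 midway through its change? C9-C3 has made half of its change by 48% of the stretch of the path in which the bonds change.

Where does the transition state lie? The transition state lies at 58% of that stretch.

How high is that saddle? The path's own barrier comes out as a 10.0 kcal/mol barrier above the minimum at the reactant end of the path, in electronic energy at B3LYP-D3(BJ)/ma-def2-SVP (with p functions on hydrogen) in a conductor-like polarizable continuum model of water. Beside it stands a 14.8 kcal/mol barrier above the minimum at the reactant end of the path, in electronic energy at ωB97M-V/def2-TZVP//B3LYP-D3(BJ)/ma-def2-SVP (with p functions on hydrogen) in a conductor-like polarizable continuum model of water.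

How far has the bond change come at that saddle? Judged by how far the bond change has come at the transition state, 63% (under 40% early, over 60% late), the transition state is late; the per cent of the stretch says where it lies on the way, which is another measure.

Now C9-C3 on the product side of the saddle. 73% of the way along the stretch of the path in which the bonds change, the electronic energy at B3LYP-D3(BJ)/ma-def2-SVP (with p functions on hydrogen) in a conductor-like polarizable continuum model of water lies 9.1 kcal/mol above the minimum at the reactant end of the path; C9-C3 measures 2.30 Å (bond order 0.18). At 73% of that stretch the path is not yet at its end: the energy there lies 8.1 kcal/mol above the minimum at the product end of the path. The step as a whole comes with a reaction energy that comes to 1.0 kcal/mol between the minima at the two ends of the path, in electronic energy at B3LYP-D3(BJ)/ma-def2-SVP (with p functions on hydrogen) in a conductor-like polarizable continuum model of water.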